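How far along its path does the saddle point of the step `FC(F)[C:4]#[N+:3][S-:1].CN(C)C(=O)[C:8]#[N:7]>>CN(C)C(=O)[c:8]1[s:1][n:3][c:4](C(F)F)[n:7]1` lie, and where does that place this step among the steps of its class?

Two bonds have to be made, C4-N7 and S1-C8, and none has to be broken as drawn: every link between atoms in the two reactants is still there in the product. What changes between the drawn ends, beyond the two new bonds, is the type of two existing bonds. C4-N3 is drawn as a triple bond in the reactant and as a ring bond in the product, and so is N7-C8.

One reactant is `FC(F)[C:4]#[N+:3][S-:1]`. It holds a chain of three atoms, S1, N3 and C4, with a formal negative charge on S1 and a formal positive charge on N3. S1 is terminal, bonded to N3 alone. C4 carries a difluoromethyl group, a carbon with two fluorine atoms and one hydrogen. The other reactant is `CN(C)C(=O)[C:8]#[N:7]`. Its cyano group consists of C8 and N7, joined by a triple bond, and N7 is terminal, bonded to C8 alone. C8 carries a dimethylamide group, attached through its carbonyl carbon, so a carbonyl stands directly next to the reacting carbon. The two methyl groups are bonded to the amide nitrogen.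

The step drawn here, read from left to right, is a 1,3-dipolar cycloaddition of a nitrile sulfide to a nitrile.

Read across the arrow, the two ends of the three-atom chain, S1 and C4, each take up one end of the cyano group. S1 bonds to C8, and C4 bonds to N7: the sulfur end meets the carbon of the cyano group, and the carbon end meets its nitrogen. The new bonds C4-N7 and S1-C8 close the product, `CN(C)C(=O)[c:8]1[s:1][n:3][c:4](C(F)F)[n:7]1`.

This product is a thiadiazole, a five-membered ring of one sulfur, two nitrogens and two carbons. Going round it from S1, the atoms run N3, C4, N7, C8 and back to S1. C4 keeps the difluoromethyl group and C8 keeps the dimethylamide group, so these two groups stand on the two ring carbons, with N7 between those carbons. The formal charges of the reactant `FC(F)C#[N+][S-]` are gone, and the product is drawn neutral. The fluorine atoms, the carbonyl and the methyl groups are drawn alike on both sides. The product holds every atom of the two reactants.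

How far a bond has come means the share that it has made of its change in Wiberg bond order between the path's two ends; energies are electronic, at B3LYP-D3(BJ)/def2-SVP, in the gas phase, counted from the complex of the two partners. This step's barrier is 12.4 kcal/mol and its reaction energy -49.7 kcal/mol. The saddle point in numbers: C4-N7 2.29 Å (bond order 0.19) and S1-C8 2.48 Å (bond order 0.28). The 61 steps of its class, computed alike, have a median of 19% for how far the two forming bonds have come at the saddle point, and eight of ten lie between 17% and 22%; here it is 19% on the mean: this step lies inside that span. These steps split at their median reaction energy, -51.8 kcal/mol: the more downhill half has its saddle points at a median of 18%, the other half at 20%: in this class the bonds have come less far at the saddle points of the more downhill steps; this step is of the less downhill half. Three classes computed alike, in the order of their median reaction energies, each with that median and with the median of how far the bonds have come at its saddle points: this step's class, 61 steps: -51.8 kcal/mol, 19%; a 1,3-dipolar cycloaddition of a diazo compound to an alkene, 680 steps: -23.1 kcal/mol, 34%; a retro-Diels-Alder loss of an alkene from a bicyclooctadiene to an arene, 125 steps: -4.9 kcal/mol, 51%. Within 3 points of the median of this step's class: there lie eight of ten or more of its steps, and so much a next step of the class has to allow for; less far the more downhill that next step is. At the more reliable ωB97M-V/def2-TZVP the median reaction energy for the 1,3-dipolar cycloaddition of a diazo compound to an alkene would be about -31 kcal/mol in place of -23.1 kcal/mol.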